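The molecule is drawn as `C([CH2:5][C:3]1([CH2:6][CH2:7][CH2:2][CH2:4][CH2:1]1)[c:8]1cc2c(c(O)c1)cc(C)c(=O)o2)CC`. From the terminal methyl group, a butyl chain runs along its carbons to C5, which is bonded to the quaternary carbon C3. C3 also carries a coumarin through the aromatic carbon C8. The benzene ring of that bicycle bears a hydroxyl group, and its lactone ring bears a methyl group beside the carbonyl. C3 carries no hydrogen and belongs to the carbocycle C3-C1-C4-C2-C7-C6, the moving part, in which every other member is a methylene group. What happens here is a cyclohexane ring passing out of its chair. The ring begins as a chair and finishes as a twist-boat. The origin of both energies and geometries is OrbMol v2 (a neural network potential). The chair is the one in which C5 on C3 is equatorial and C8 on C3 is axial. The path starts from this chair, which need not be the lower one.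

The forecaster took unsubstituted cyclohexane leaving its chair as the baseline and asked how the quaternary centre C3 altered that cost. It judged the starting arrangement sensible: the aryl group could turn its face over the ring and keep its edges away from the axial hydrogens, while the butyl chain stayed out of the way. Some syn-axial contact and crowding against the chain remained, it reasoned, which left the starting chair slightly strained and ready to release that strain as the ring puckered differently. In the twist-boat the contacts at C3 were eased, which argued for a somewhat cheaper end point than in the parent ring, although a fully substituted carbon still kept a group pointing partly inward and the gain stayed modest. At the crest, flattening the torsions around C3 pressed the aryl and butyl groups against hydrogens on C1 and C6, and the forecaster judged that the ring would avoid this penalty by flattening elsewhere, leaving the barrier near the parent value. The remote hydroxyl and lactone parts were given no role.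

Barriers start from the starting minimum, in gas-phase electronic energy, unless noted. The ring crosses a barrier of 9.5 kcal/mol in electronic energy. The path started from a single starting conformer. On the barrier in electronic energy the forecaster said 10.3 kcal/mol, which is 0.8 kcal/mol too high. Counted from the start, the final form is 6.2 kcal/mol higher in electronic energy. For the end minus the start in electronic energy the guess came to 5.0 kcal/mol, 1.2 kcal/mol too low. The twist-boat returns over a barrier of 3.3 kcal/mol in electronic energy for the way back. The forward crossing carries a barrier of 9.8 kcal/mol in free energy at 298 K, Grimme's treatment of low modes. In free energy at 298 K the end lies at 6.5 kcal/mol against the start. The potential was built to copy ωB97M-V in def2-TZVPD. The ring geometry completes the account: the total pucker of the ring reads 0.59 Å in the transition state, against 0.58 Å in the chair and 0.78 Å in the twist-boat. Other ways out of this chair, and the other chair, were not computed.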